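Let us start with what is drawn on the board. The reactant is `[H]/N=[C:1](\N)[C:7](=C)/[N:6]=[N:5]\[H]`. C1 is the carbon of an amidine group: it carries an amino group and an imine nitrogen with its hydrogen. Its remaining bond goes to C7. C7 is a vinylic carbon with a terminal methylene group on one side and the azo nitrogen N6 on the other. N6 is double-bonded to N5, and N5 bears a hydrogen. The product is `[H]/N=[C:1](N)/[N+:6](=[N:5]/[H])[C-:7]=C`. There the amidine carbon sits on N6, which is drawn with a positive formal charge, and C7 is drawn with a negative one.

What has to happen is a shift of the amidine group from one atom to its neighbour. C1-N6 forms and C1-C7 breaks. C1, C7 and N6 are the reacting atoms, and at the transition state they make a ring of three atoms.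

Before we look at any number, let us hear what a forecaster said who saw only these structures. The forecaster reasoned that the lone pair on N6 reaches toward C1 while the bond from C1 to C7 stretches and leaves its electron pair on C7. It thought that a vinylic carbon is a poor place for negative charge and that the azo unit is a weak sink for positive charge. The product should therefore lie high in energy, and the transition state was expected to look like it, which means late. The forecaster argued that the attack of the nitrogen is what pulls C1 away, so the new bond to N6 should change ahead of the bond to C7. The forecaster expected the whole shift to run in one stage. For a migration that separates charge in this way it expected a high barrier.

Now we walk along the path, and we need our conventions on the board: barriers are counted from the minimum at the reactant end of the path; unless something else is named they are given in electronic energy, in the gas phase, at B3LYP-D3(BJ)/def2-SVP. Likewise, charges are IAO charges and bond orders are Wiberg bond orders in the IAO basis.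

We begin near the reactant end and ask where C1 stands between its two partners: at 5% of the stretch of the path in which the bonds change the electronic energy at B3LYP-D3(BJ)/def2-SVP in the gas phase is 32.0 kcal/mol above the minimum at the reactant end of the path, with C1-N6 at 2.12 Å (bond order 0.04), C1-C7 at 1.58 Å (0.89).

Next we go to the top of the climb. There the calculation finds a barrier in electronic energy above the minimum at the reactant end of the path at B3LYP-D3(BJ)/def2-SVP in the gas phase that comes to 76.4 kcal/mol. Right beside it we write the single-point value, a barrier in electronic energy above the minimum at the reactant end of the path at ωB97M-V/def2-TZVP//B3LYP-D3(BJ)/def2-SVP in the gas phase that comes to 80.0 kcal/mol. On the height, the blind forecast of 45.0 kcal/mol for the barrier in electronic energy above the minimum at the reactant end of the path at B3LYP-D3(BJ)/def2-SVP in the gas phase was 31.4 kcal/mol too low.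

Where on the stretch is that top? The transition state lies at 62% of the stretch of the path in which the bonds change. As for its character, the blind forecast that the transition state would be late does not hold: judged by how far the bond changes have come, the transition state is central.

Which of the two bonds at C1 moves when? The forecast that C1-N6 would change before C1-C7 along the path stays open: the calculation does not settle it.

What remains is the far side of the hill, where we look once again at the two distances from C1 and at the energy: at 98% of the stretch of the path in which the bonds change the electronic energy at B3LYP-D3(BJ)/def2-SVP in the gas phase is 57.6 kcal/mol above the minimum at the reactant end of the path, with C1-N6 at 1.54 Å (bond order 0.81), C1-C7 at 2.16 Å (0.05).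

And the shape of the whole passage: the blind forecast that the path would run in one stage holds: the path runs in one stage.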